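Take the reaction as drawn, `CC(C)[C:8](=O)[O:2]/[C:7](C)=[CH:4]\[C:9](C)=[N:3]\C>>CC(C)[C:8](=O)[N:3](C)/[C:9](C)=[CH:4]\[C:7](C)=[O:2]`, and look at what sits on the reacting atoms. The step drawn here, read from left to right, is a 1,5-shift of an acyl group from oxygen to nitrogen. What does C8 carry in the reactant? It bears an isopropyl group and a doubly bonded oxygen, and its third partner is O2. Where is O2 attached? O2 sits on C7, which also carries a methyl group and is double-bonded to C4. C4 carries a hydrogen and is bonded to C9, which has a methyl group of its own and a double bond to N3. And what sits on N3? It carries a methyl group beside C9. The reactant is an enol ester with an imine at the far end of its chain. What changes? N3-C8 forms and O2-C8 breaks, as C8 passes from O2 to N3. Along the chain, C7-O2 rises to a double bond, C4-C7 drops to a single bond, C9-C4 rises to a double bond, and N3-C9 drops to a single bond. The product holds an amide at N3 and a ketone at C7. The barriers told here are electronic energies, all at B3LYP-D3(BJ)/def2-SVP; every barrier is taken from the reactant at its lowest located minimum; every structure stays as optimised in the gas phase; a solvent model changes the energy alone. For this step the calculation gives a barrier of 6.0 kcal/mol in the gas phase and of 4.8 kcal/mol in a conductor-like polarizable continuum model of toluene: a change of -1.2 kcal/mol. With 155 steps of this class counted, a median shift of -0.9 kcal/mol is found, and a span of -1.5 kcal/mol to -0.2 kcal/mol for eight of ten; this step, itself counted, lies within that span. If a further step of this class is in question, take 0.9 kcal/mol off its barrier in the gas phase to estimate the one in the conductor-like model of toluene, plus or minus 0.7 kcal/mol (so far does the span reach from its median); the margin speaks of the shift alone and leaves open whether the continuum model is right; more than half of the median shift is margin here (0.7 kcal/mol of 0.9 kcal/mol): the direction carries to a further step, the size much less so. With this step's own numbers the rule reads 6.0 kcal/mol less 0.9 kcal/mol, or 5.1 kcal/mol, and the calculation in the conductor-like model of toluene has 4.8 kcal/mol; the gap, 0.3 kcal/mol, lies inside the margin; the barrier in the gas phase, left as it is, lies 1.2 kcal/mol from the value computed in the conductor-like model of toluene.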